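`CCC[C:9](CCC)=[O+:6][O-:4].[OH2:7]`

C9-O7 has to form, O4-H7 has to form, and O7-H7 has to break: `CCC[C:9](CCC)=[O+:6][O-:4].[OH2:7]>>CCC[C:9](CCC)([O:6][OH:4])[OH:7]`.

The step drawn here, read from left to right, is an addition of the O-H bond of a single water or alcohol molecule across a carbonyl oxide, computed in the gas phase.

What stands on the left? The first molecule, `CCC[C:9](CCC)=[O+:6][O-:4]`, is the carbonyl oxide. C9 is doubly bonded to O6 and carries two unbranched propyl chains. O6 bears a formal positive charge, and O4, the terminal oxygen, a formal negative one. The second molecule, `[OH2:7]`, is water, and its reacting atoms are O7 and H7.

What stands on the right? There is one molecule, `CCC[C:9](CCC)([O:6][OH:4])[OH:7]`, with no formal charge on any atom. C9 bears O7 as a hydroxyl group and O6 as the inner oxygen of a hydroperoxy group, whose outer oxygen O4 holds the former H7.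

Which bonds differ between the two sides? C9-O7 forms, and it joins the water oxygen to the carbon of the carbonyl oxide. O4-H7 forms at the terminal oxygen. O7-H7 breaks, and H7 is lost from the water oxygen. C9-O6 drops to a single bond.

How many atoms are bonded to C9? Three on the left, four on the right.

Both reaction energies are differences between the separate, relaxed molecules of the two sides, product side less reactant side; throughout this class two molecules become one; a single level serves throughout, B3LYP-D3(BJ)/def2-SVP in the gas phase, for geometries and harmonic frequencies too. In electronic energy the reaction energy is -43.7 kcal/mol, with zero-point energy -39.0 kcal/mol: this step's correction comes to +4.7 kcal/mol. Zero-point energy is what vibrations hold even at absolute zero; where two molecules join, part of their translation and rotation turns into new vibrations, which add to the product side's zero-point energy.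

Class aside, over 22,029 computed steps in which two molecules become one, none larger than 28 non-hydrogen atoms, the corrections centre on a median of +4.5 kcal/mol, with four in five between +3.4 kcal/mol and +5.6 kcal/mol; where no class is known, add 4.5 kcal/mol to the electronic reaction energy and keep a margin of 1.1 kcal/mol. That count is mostly of cycloadditions, though, and a whole class of any kind can lie outside its margin. In this one class 95 steps are counted: median correction +3.7 kcal/mol, four fifths of them between +2.9 kcal/mol and +4.9 kcal/mol; the step told here stands inside that range. The class's rule gives a further step's reaction energy with zero-point energy as its electronic reaction energy plus 3.7 kcal/mol, give or take 1.2 kcal/mol, that range's farthest reach from its median; a margin here is on the correction alone, not on the reaction energy's own accuracy.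

For this step the count of molecules alone leads to -39.2 kcal/mol, the calculation to -39.0 kcal/mol: a gap of 0.2 kcal/mol, inside the count's margin of 1.1 kcal/mol. The class's rule on this step: -43.7 kcal/mol plus 3.7 kcal/mol gives -40.0 kcal/mol, 1.0 kcal/mol from the computed -39.0 kcal/mol, inside the class's margin of 1.2 kcal/mol; of the two the rule by the count of molecules lands nearer.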